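At the reactant end of the path every bond stands as drawn in the four-membered ring of `CC(=O)O[C@@H:9]1[C:7](=O)[CH:6]=[C:5]1Cl`. The step as a whole runs `CC(=O)O[C@@H:9]1[C:7](=O)[CH:6]=[C:5]1Cl>>CC(=O)O/[CH:9]=[C:5](/Cl)[CH:6]=[C:7]=O`. As drawn, from left to right, this step is an electrocyclic ring opening of a cyclobutenone to a vinylketene.

The ring of the reactant consists of C5, C6, C7 and C9. C7 is the carbonyl carbon, double-bonded to an oxygen atom that stays on it throughout the step. C6 carries one hydrogen and is joined to C5 by the one carbon-carbon double bond of the ring. C5 carries the chlorine atom and is bonded to C9. C9 is the saturated carbon of the ring: it carries one hydrogen and the oxygen of an acetoxy group, and it is a stereocentre as drawn. The carbon bearing the acetoxy group is thus joined directly to the carbonyl carbon on one side and to the carbon bearing chlorine on the other.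

One bond breaks: C7-C9, the ring bond between the carbonyl carbon and the carbon bearing the acetoxy group. No new bond between two atoms is drawn, and three other bonds change order. C7-C6 rises to a double bond, and C7 then stands between two double bonds, one to C6 and one to its oxygen. C5-C9 rises to a double bond, with the chlorine atom at its C5 end and the acetoxy group at its C9 end. C6-C5 drops to a single bond. C5, C6, C7 and C9 all take part in these bond changes.

No atom or group moves from one carbon to another: the chlorine atom stays on C5, the acetoxy group and one hydrogen stay on C9, and one hydrogen stays on C6. The ester group of the acetoxy substituent stands outside the bonds that change. The stereocentre at C9 is gone in the product, where C9 is a doubly bonded carbon. Read from C9 along the chain, the vinylketene `CC(=O)O/[CH:9]=[C:5](/Cl)[CH:6]=[C:7]=O` has C9 double-bonded to C5, C5 singly bonded to C6, C6 double-bonded to C7, and C7 double-bonded to its oxygen.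

A bond's progress is the share made of its change in Wiberg bond order from end to end of the path; the energies, electronic, in the gas phase, at B3LYP-D3(BJ)/def2-SVP, count from the minimum at the reactant end of the path. 30.1 kcal/mol up to the saddle point, -5.7 kcal/mol from end to end of the path. The saddle point in numbers: C7-C9 2.12 Å (bond order 0.39). The 632 steps of its class, computed alike, have a median of 59% for how far the breaking bond has come at the saddle point, and eight of ten lie between 56% and 63%; here it is 60%: this step lies inside that span. Halved at the median of their reaction energies, -1.5 kcal/mol, these steps show a median of 58% at the saddle points of the half with the lower reaction energies and of 60% in the other half: in this class the bonds have come less far at the saddle points of the steps with the lower reaction energies; this step is of the half with the lower reaction energies. Three classes computed alike, in the order of their median reaction energies, each with that median and with the median of how far the bonds have come at its saddle points: 67 steps of the kind a diimide reduction of an alkyne: -89.5 kcal/mol, 15%; 251 steps of the kind a [2+2] cycloaddition of two ketenes to a 4-alkylidene beta-lactone (the diketene type): -30.8 kcal/mol, 33%; this step's own class, 632 steps: -1.5 kcal/mol, 59%. Within 4 points of the median of this step's class: there lie eight of ten or more of its steps, and so much a next step of the class has to allow for; less far the lower that next step's reaction energy.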